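`COC/[N:9]=[CH:6]/[O:5][c:2]1ccccc1>>COC[N:9]([CH:6]=[O:5])[c:2]1ccccc1`

`Fc1ccccc1/[N:9]=[CH:6]/[O:5][c:2]1ccccc1>>Fc1ccccc1[N:9]([CH:6]=[O:5])[c:2]1ccccc1`

The pair shown is made of two reactions of a single class: from left to right as drawn, a Chapman rearrangement each time.

The methoxymethyl member and the 2-fluorophenyl member have one reacting framework in common. Each left-hand side is a single molecule in which a phenyl ring is bonded through its carbon C2 to O5; O5 is bonded to C6, a carbon that carries one hydrogen, and C6 is joined to N9 by a double bond. Each right-hand side is again a single molecule, an isomer of the one on the left. There N9 is bonded to three carbons: C6, C2 of the phenyl ring, and the attaching carbon of the varied group, while C6 and O5 make up a formyl group. In both members, C2-N9 forms and C2-O5 breaks; O5-C6 rises to a double bond and C6-N9 drops to a single bond. The one group that is changed stands directly on N9, an atom whose bonds change, on the left-hand side and on the right-hand side alike. In the methoxymethyl member, N9 carries a methylene carbon, and that carbon bears the methoxy oxygen, two bonds from N9. In the 2-fluorophenyl member, N9 carries a carbon of a second six-membered ring, and fluorine stands on the ring carbon next to it.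

Reaction energies are ranked with their signs, the more negative being the lower, and not ranked at 1.0 kcal/mol or less apart; neither kind of energy has structures of its own: structures and harmonic frequencies are those of B3LYP-D3(BJ)/def2-SVP; only the kind of energy changes; level and medium stay B3LYP-D3(BJ)/def2-SVP and the gas phase; one definition serves both members: right-hand side less left-hand side, taken between the reactant and the product, each at its lowest located minimum; in the zero-point-corrected energy each molecule's electronic energy is raised by the zero-point energy of its harmonic vibrations.

For the reaction energy in electronic energy the calculation returns -21.9 kcal/mol for the methoxymethyl member and -17.3 kcal/mol for the 2-fluorophenyl member, so that the methoxymethyl member lies 4.6 kcal/mol lower.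

In the zero-point-corrected energy, -21.1 kcal/mol is computed as the reaction energy of the methoxymethyl member, -16.9 kcal/mol as that of the 2-fluorophenyl member; the two differ by 4.2 kcal/mol, with the methoxymethyl member the lower.

The difference, the 2-fluorophenyl member's reaction energy less the methoxymethyl member's, is itself a reaction energy: that of a formal exchange, the 2-fluorophenyl member's reaction run forwards and the methoxymethyl member's run backwards.

The methoxymethyl member's reaction energy shifts by +0.8 kcal/mol between electronic energy and the zero-point-corrected energy; the 2-fluorophenyl member's shifts by +0.4 kcal/mol; that takes the difference from +4.6 kcal/mol to +4.2 kcal/mol: a change of 0.4 kcal/mol.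

In this class, where 178 pairs of 132 reactions are counted, by size, reaction energies shift by 0.6 kcal/mol in the median and differences change by 0.1 kcal/mol; eight in ten differences change by no more than 0.2 kcal/mol; of 67 pairs with a lower member in electronic energy, that member is still the lower in the zero-point-corrected energy in 63, the other one in none, and the call is too close in 4; this pair is part of that count.

For one more pair from the class, take the difference as it stands in electronic energy and use that value in the zero-point-corrected energy: eight pairs out of ten stay within 0.2 kcal/mol; of the 67 ranked pairs the ranking survives in 63; for a single reaction energy the median shift is 0.6 kcal/mol, two times the difference's 0.1 kcal/mol or more; the counts compare one setting with the other and give no verdict on the harmonic treatment.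

Carried over unchanged, this pair's difference would be off by 0.4 kcal/mol, outside the 0.2 kcal/mol allowed; the methoxymethyl member stays the lower member, in electronic energy and in the zero-point-corrected energy.

How often such an estimate holds was counted on some computed cases of the class; for further cases it may hold less often.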